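On seeing `COc1ccc(/[CH:4]=[CH:1]\[O:5][CH2:6][CH:7]=[CH2:8])cc1>>COc1ccc([C@@H:4]([CH2:8][CH:7]=[CH2:6])[CH:1]=[O:5])cc1` the forecaster pictured one cyclic shift of bonds through a ring of six atoms.

As drawn, from left to right, this step is a Claisen-type [3,3]-sigmatropic rearrangement of an allyl vinyl or allyl aryl ether, sulfide or amine.

What does the drawing itself show? On the left, C4 bears the aryl ring with its para methoxy group and is double-bonded to C1. C1 is bonded to O5, and O5 carries the allyl chain of C6, C7 and C8. On the right, C4 holds that same aryl ring, the aldehyde group around C1 and the new allyl chain. C4-C8 forms and O5-C6 breaks. C1-O5 rises to a double bond and C6-C7 rises to a double bond. C4-C1 drops to a single bond and C7-C8 drops to a single bond.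

What shape does the ring take? Its members are C4, C1, O5, C6, C7 and C8, closed by the forming bond. On this path these six atoms lie roughly as in the boat form of cyclohexane, not as in its chair form.

How high should the barrier be? The forecaster reasoned that the boat would bring eclipsing and lose good orbital overlap, which should raise the barrier above that of a chair. It also expected the aryl ring on C4 to delocalize the radical-like character developing at that carbon. That help was expected to outweigh the conjugation lost from the reactant. The forecaster concluded that the boat penalty and the aryl help should roughly offset each other and guessed a figure for the barrier from that balance.

How long should the two changing bonds be at the saddle point? The forecaster expected a stretched O5-C6 and a still longer C4-C8. It reasoned that the fragment bearing the aryl group should tolerate a long incipient carbon-carbon distance.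

Where on the path should the saddle point lie? The forecaster judged that both bonds should be partly made and partly broken there. It concluded that the transition state should be central.

The energies come next. The setting, unless another is named: electronic energy, ωB97M-V/def2-TZVP//B3LYP-D3(BJ)/def2-SVP, the gas phase, with a barrier measured from the reactant at its lowest located minimum. For the step as drawn, the calculation gives a barrier that comes to 35.4 kcal/mol in electronic energy above the reactant at its lowest located minimum at ωB97M-V/def2-TZVP//B3LYP-D3(BJ)/def2-SVP in the gas phase. The blind forecast of 32.0 kcal/mol for the barrier in electronic energy above the reactant at its lowest located minimum at ωB97M-V/def2-TZVP//B3LYP-D3(BJ)/def2-SVP in the gas phase came out 3.4 kcal/mol too low. The far end of the path lies at a -17.1 kcal/mol reaction energy in electronic energy between the reactant and the product, each at its lowest located minimum at ωB97M-V/def2-TZVP//B3LYP-D3(BJ)/def2-SVP in the gas phase.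

What of the bond that breaks? The reactant end of the path shows an O5-C6 distance of 1.43 Å at the reactant end of the path, and the optimised saddle point shows an O5-C6 distance of 2.12 Å at the transition state. The forecast of 2.12 Å for O5-C6 came out exactly right, which counts as a hit.

And the bond that forms? Here the computed path ends with a C4-C8 distance of 1.56 Å at the product end of the path, and its saddle point has a C4-C8 distance of 2.59 Å at the transition state. The forecast of 2.35 Å for C4-C8 came out 0.24 Å too short.

One question remains: how far has each bond come at the saddle point? By bond order is meant the Wiberg bond order in the IAO basis, by charge the IAO charge, at B3LYP-D3(BJ)/def2-SVP. For the bonds that form and break, the calculation has a bond order of 0.23 for C4-C8 at the transition state and a bond order of 0.30 for O5-C6. The two new double bonds stand at a bond order of 1.47 for C1-O5 and a bond order of 1.44 for C6-C7. The two old double bonds stand at a bond order of 1.41 for C4-C1 and a bond order of 1.55 for C7-C8.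

C4-C8 has covered 24% of the way to its product bond order, and O5-C6 has covered 68% of the way to its product bond order. The two forming and breaking bonds have made 46% of their change in bond order on average, and the structure has a synchronicity of 0.52 at the transition state. The path runs in one stage, and along the path O5-C6 changes before C4-C8. The blind forecast that the transition state would be central holds: the transition state is central.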